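Look first at what the forecaster had in hand, and at what it lacked. The forecaster could see the two structures, the list of bonds that change, the level and the medium. It could see no number of the calculation.

Here is the reaction as drawn: `C/[N:4]=[CH:6]\C.C[CH2:8][CH2:1][NH2:7]>>[NH:7]=[CH2:1].C[NH:4][CH:6](C)[CH2:8]C`. Partner A is `C[CH2:8][CH2:1][NH2:7]`, which bears C1, H7, N7 and C8, and partner B is `C/[CH:6]=[N:4]\C`, which bears N4 and C6. What can you read off these drawings? Partner A is a straight chain: a methyl group on C8, then C1, then N7, which carries H7. Partner B has a double bond between N4 and C6, with a methyl group on each of these two atoms. C8-C6 forms and H7-N4 forms, while C1-C8 breaks and N7-H7 breaks. C1-N7 rises to a double bond, and C6-N4 drops to a single bond. The six reacting atoms N4, C6, C8, C1, N7 and H7 form a ring at the transition state.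

What would somebody make of that with no computer at hand? The forecaster reasoned that the main cost would be the breaking of a carbon-carbon single bond. It thought the proton shift to a modestly basic imine nitrogen would give only weak assistance. The forecaster argued that nothing in the substrates would help. It guessed a figure for the barrier from that cost. The forecaster expected the overall energy change to be close to neutral and slightly uphill. It reasoned that the transition state should then be roughly symmetric along the proton and carbon coordinates. The forecaster concluded that the transition state would be central. It expected the proton to sit slightly past the midpoint, and it guessed one length each for N7-H7 and H7-N4.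

Now to the climb. For everything that comes, energies are given in electronic energy at ωB97M-V/def2-TZVP//B3LYP-D3(BJ)/def2-SVP in the gas phase, unless something else is named, and a barrier is counted from the separated molecules. In the calculation, on the geometries optimised at B3LYP-D3(BJ)/def2-SVP, the saddle point's and those of the minima on both sides, the barrier in electronic energy above the separated molecules in the gas phase comes to 65.9 kcal/mol at B3LYP-D3(BJ)/def2-SVP, 75.1 kcal/mol at M06-2X/def2-TZVP and 76.5 kcal/mol at ωB97M-V/def2-TZVP. The blind forecast of 55.0 kcal/mol for the barrier in electronic energy above the separated molecules at ωB97M-V/def2-TZVP//B3LYP-D3(BJ)/def2-SVP in the gas phase was 21.5 kcal/mol too low.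

Where does that climb go? Split the transition state into its two partners. The electronic distortion energy of partner B at B3LYP-D3(BJ)/def2-SVP in the gas phase, 6.2 kcal/mol, is smaller than that of partner A, 116.3 kcal/mol. Against this cost comes an electronic interaction energy of -56.6 kcal/mol between the two distorted partners at the transition state at B3LYP-D3(BJ)/def2-SVP in the gas phase. Which frontier orbitals stand closer? The gap from the HOMO of partner A to the LUMO of partner B at B3LYP-D3(BJ)/def2-SVP, 6.4 eV, is smaller than the gap from the HOMO of partner B to the LUMO of partner A at B3LYP-D3(BJ)/def2-SVP, 7.7 eV.

Now the geometry of the saddle point, and the proton in the middle of it. For H7-N4 the calculation has an H7-N4 distance of 1.02 Å at the product end of the path and an H7-N4 distance of 1.13 Å at the transition state. The forecast of 1.30 Å for H7-N4 was 0.17 Å too long. For N7-H7 the computed path has an N7-H7 distance of 1.03 Å at the reactant end of the path and an N7-H7 distance of 1.50 Å at the transition state. The forecast of 1.22 Å for N7-H7 was 0.28 Å too short. And the two carbon-carbon bonds? The optimised structure shows a C8-C6 distance of 2.53 Å and a C1-C8 distance of 2.26 Å.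

How far has each bond come? Bond orders are Wiberg bond orders in the IAO basis and charges are IAO charges, at B3LYP-D3(BJ)/def2-SVP. Start with the raw values: the bond order of H7-N4 at the transition state, 0.61, is larger than that of C8-C6, 0.26, and the bond order of N7-H7 at the transition state, 0.28, is smaller than that of C1-C8, 0.39. The two bonds between carbon and nitrogen stand at a C1-N7 bond order of 1.59 at the transition state and a C6-N4 bond order of 1.55. Charge crosses between the partners as well: partner A has taken up 0.17 e of charge at the transition state, and partner B has given up 0.17 e of charge at the transition state.

Put the bond orders on a common scale. C8-C6 has covered 27% of the way to its product bond order at the transition state, and C1-C8 has covered 61% of the way to its product bond order. H7-N4 has covered 69% of the way to its product bond order, and N7-H7 has covered 71% of the way to its product bond order. At the transition state, N7-H7 and H7-N4 are about equally far along. The four forming and breaking bonds have made 57% of their change in bond order on average at the transition state. The blind forecast that the transition state would be central holds: the transition state is central.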